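`c1ccc([C:3]#[N+:9][S-:7])cc1.CC(=O)OCC[C:5]#[CH:4]`

In the first molecule, C3 carries a phenyl ring and is triply bonded to N9, which bears a formal positive charge and holds S7, the atom with the formal negative charge. In the second molecule, C5 carries a two-carbon chain that ends in an ester group, and a triple bond joins C5 to C4, which bears a hydrogen. The reaction as drawn is `c1ccc([C:3]#[N+:9][S-:7])cc1.CC(=O)OCC[C:5]#[CH:4]>>CC(=O)OCC[c:5]1[c:3](-c2ccccc2)[n:9][s:7][cH:4]1`. Two bonds form, C3-C5 and S7-C4. The product holds a five-membered ring bearing the phenyl group and the ester chain on adjacent carbons. The step drawn here, read from left to right, is a 1,3-dipolar cycloaddition of a nitrile sulfide to an alkyne.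

The forecaster reasoned that the phenyl group on C3 would slightly damp the dipole. The alkyl chain on C5 should act only as a weak donor. The forecaster judged the orientation with the chain beside the new carbon-carbon bond to be the slightly less favoured one. It expected a barrier somewhat above that of an unsubstituted pair of partners, yet it expected ready reaction of a high-energy, weakly bound dipole. The forecaster also expected a strongly negative reaction energy. It reasoned that two pi bonds would be traded for two sigma bonds, that the fragile nitrogen-sulfur dipole would be consumed and that a conjugated isothiazole ring would be produced. The weak sulfur end was thought to make this step more downhill than its oxygen analogue.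

How high is the barrier? Unless something else is named, barriers are counted from the separated molecules and given in electronic energy, in the gas phase, at ωB97M-V/def2-TZVP//B3LYP-D3(BJ)/def2-SVP. For this saddle point the calculation returns a barrier of 11.8 kcal/mol in electronic energy above the separated molecules at ωB97M-V/def2-TZVP//B3LYP-D3(BJ)/def2-SVP in the gas phase. The blind forecast of 14.0 kcal/mol for the barrier in electronic energy above the separated molecules at ωB97M-V/def2-TZVP//B3LYP-D3(BJ)/def2-SVP in the gas phase proved 2.2 kcal/mol too high.

The separated molecules are one zero of the count, and the complex of the two partners is another. Counted from that complex, the same saddle point has a barrier of 20.0 kcal/mol in electronic energy above the complex of the two partners at ωB97M-V/def2-TZVP//B3LYP-D3(BJ)/def2-SVP in the gas phase. The two zeros can also be compared at the level used to optimise the geometries. Counted from the complex of the two partners the barrier in electronic energy at B3LYP-D3(BJ)/def2-SVP in the gas phase is 10.0 kcal/mol higher than counted from the separated molecules. Keep basis-set superposition in mind: with a double-zeta basis, partners that sit close use each other's basis functions, so the complex and the saddle point both come out a few kcal/mol too low relative to the separated molecules.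

The next thing to vary is the method, with the structures kept fixed. Level after level on the same structures (the saddle point and the minima on both sides, from B3LYP-D3(BJ)/def2-SVP), the barrier in electronic energy above the separated molecules in the gas phase reads 7.8 kcal/mol at B3LYP-D3(BJ)/def2-SVP, 18.7 kcal/mol at B3LYP/6-31G(d), 14.3 kcal/mol at ωB97X-D/def2-TZVP and 11.8 kcal/mol at ωB97M-V/def2-TZVP. Two of these steps can also be stated as shifts. In electronic energy in the gas phase, the change from B3LYP-D3(BJ)/def2-SVP to B3LYP/6-31G(d)//B3LYP-D3(BJ)/def2-SVP raises the barrier, counted from the separated molecules, by 10.9 kcal/mol. Likewise, in electronic energy in the gas phase, the change from B3LYP-D3(BJ)/def2-SVP to ωB97X-D/def2-TZVP//B3LYP-D3(BJ)/def2-SVP raises the barrier, counted from the separated molecules, by 6.5 kcal/mol.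

The step leads on to the product. The step has a -85.6 kcal/mol reaction energy in electronic energy between the separate, relaxed molecules of the two sides at ωB97M-V/def2-TZVP//B3LYP-D3(BJ)/def2-SVP in the gas phase. The path shows a -76.5 kcal/mol reaction energy in electronic energy between the minima at the two ends of the path at ωB97M-V/def2-TZVP//B3LYP-D3(BJ)/def2-SVP in the gas phase. The calculation finds a -68.5 kcal/mol reaction energy in electronic energy between the minima at the two ends of the path at B3LYP-D3(BJ)/def2-SVP in the gas phase. The blind forecast of -75.0 kcal/mol for the reaction energy in electronic energy between the separate, relaxed molecules of the two sides at ωB97M-V/def2-TZVP//B3LYP-D3(BJ)/def2-SVP in the gas phase proved 10.6 kcal/mol too high.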